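At the reactant end of the path, before any bond has started to change, two molecules stand as drawn: `[CH:4]#[N+:5][NH-:6]` and `COC[C:3](C(=O)OC)=[O:2]`. The step that joins them is `[CH:4]#[N+:5][NH-:6].COC[C:3](C(=O)OC)=[O:2]>>COC[C@:3]1(C(=O)OC)[NH:6][N:5]=[CH:4][O:2]1`. As drawn, from left to right, this step is a 1,3-dipolar cycloaddition of a nitrile imine to a carbonyl group.

The three-atom molecule is a chain of C4, N5 and N6. C4 carries one hydrogen and is joined to N5 by a triple bond. N5 carries the formal positive charge and is joined by a single bond to N6, which carries one hydrogen and the formal negative charge. No other substituent stands on this chain: both of its ends bear hydrogen alone.

The other molecule is built around C3, a ketone carbon joined to O2 by a double bond. C3 has two further neighbours. One is a methylene carbon that bears a methoxy group, so a methoxymethyl group stands on C3. The other is the carbonyl carbon of a methyl ester, so the ester group stands directly next to the reacting carbonyl group. O2 carries no substituent.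

Between the two ends of the step, two bonds form. C4-O2 is the new bond from the hydrogen-bearing carbon of the chain to the ketone oxygen, and N6-C3 is the new bond from the terminal nitrogen to the ketone carbon. The drawn structures show two further changes: C4-N5 drops to a double bond, and O2-C3 drops to a single bond. No bond breaks outright, so every atom of both molecules stays in the product, `COC[C@:3]1(C(=O)OC)[NH:6][N:5]=[CH:4][O:2]1`.

In that product C3, O2, C4, N5 and N6 make up a five-membered ring. Going round it, C3 is bonded to N6, N6 to N5, N5 to C4, C4 to O2, and O2 to C3. C4 and N6 each keep their hydrogen, and the product is drawn with no formal charge. C3 bears four different neighbours in the product: O2, N6, the methoxymethyl group and the ester group. It is drawn as a stereocentre of one configuration. The ester group and the methoxy group are drawn unchanged across the step.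

At the saddle point between the two ends, the reacting atoms form a ring of five atoms.

How far a bond has come means the share that it has made of its change in Wiberg bond order between the path's two ends; energies are electronic, at B3LYP-D3(BJ)/def2-SVP, in the gas phase, counted from the complex of the two partners. This step's barrier is 11.0 kcal/mol and its reaction energy -46.0 kcal/mol. The saddle point in numbers: C4-O2 2.19 Å (bond order 0.22) and N6-C3 2.06 Å (bond order 0.37). At the saddle point the two forming bonds have come 29% of their way on the mean; its class, 54 steps computed alike, has a median of 26%, with eight of ten from 25% to 29%: this step lies at the upper edge of that span, within a point of its end. Cut in two at their median reaction energy, -42.9 kcal/mol, these steps stand so: the more downhill half has its saddle points at a median of 26%, the other half at 27%: within a point of each other: in this class the two halves do not part; this step is of the more downhill half. Its class beside two others computed alike, in the order of their median reaction energies; each gives that median and the median of how far the bonds have come at the saddle points: this step's own class, 54 steps: -42.9 kcal/mol, 26%; 62 steps of the kind a 1,3-dipolar cycloaddition of a nitrone to an imine: -12.4 kcal/mol, 44%; 624 steps of the kind a [1,5]-sigmatropic hydrogen shift: -1.7 kcal/mol, 49%. Eight of ten or more of the steps of this step's class keep within 3 points of its median; allow for as much on a next step of the class. For steps of this kind the more reliable ωB97M-V/def2-TZVP puts the reaction energy about 8 kcal/mol lower than B3LYP-D3(BJ)/def2-SVP does, which would make it about -54 kcal/mol for this step. At ωB97M-V/def2-TZVP the median reaction energy for this step's class would be about -51 kcal/mol in place of -42.9 kcal/mol.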